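`C[N+:7](=[CH2:3])[N-:2]C(=O)C(F)(F)F.Brc1ccc([C:4]#[CH:9])cc1>>C[N:7]1[CH2:3][C:4](c2ccc(Br)cc2)=[CH:9][N:2]1C(=O)C(F)(F)F`

`C[N+:7](=[CH2:3])[N-:2]C(=O)C(F)(F)F.N#CC[C:4]#[CH:9]>>C[N:7]1[CH2:3][C:4](CC#N)=[CH:9][N:2]1C(=O)C(F)(F)F`

As drawn, from left to right, either reaction is a 1,3-dipolar cycloaddition of an azomethine imine to an alkyne.

Both reactions start from the same azomethine imine, and in both the same bonds change. Its three-atom chain runs from the methylene carbon C3 through N7, which carries a methyl group and the formal positive charge, to N2, which carries a trifluoroacetyl group and the formal negative charge; C3-N7 is drawn as a double bond. The second molecule in each reaction is a terminal alkyne, with C4 and C9 joined by a triple bond and a hydrogen on C9. Two bonds form, C3-C4 and N2-C9. C3-N7 drops to a single bond, and C4-C9 is drawn as a double bond in the products. The one group that differs stands directly on C4, an atom that gains a bond in the reaction. In the 4-bromophenyl member C4 carries a benzene ring, with bromine on the ring carbon opposite the point of attachment. In the cyanomethyl member C4 carries a methylene group that bears a cyano group. Each product holds a five-membered ring with two adjacent nitrogen atoms. In this ring N2 keeps the trifluoroacetyl group, N7 keeps the methyl group, C3 is a ring methylene, and C9 keeps its hydrogen.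

Two barriers that lie 1.0 kcal/mol or less apart count as too close to call; the barriers are given at B3LYP-D3(BJ)/def2-SVP, in the gas phase, all of them; each structure is optimised at B3LYP-D3(BJ)/def2-SVP, and the harmonic frequencies are computed on it at the same level; the two barriers have the same kind of zero: the separated molecules; 298.15 K and 1 atm, ideal gas, are the conditions of the free energies; from two separated molecules a barrier in free energy also counts the free motion that is lost when the two move as one at the saddle point, which the electronic energy leaves out. For the 4-bromophenyl member the barrier in electronic energy is 7.4 kcal/mol, for the cyanomethyl member it is 5.4 kcal/mol; the gap is 2.0 kcal/mol, and the lower barrier is the cyanomethyl member's. The barriers in free energy are 20.1 kcal/mol for the 4-bromophenyl member and 19.3 kcal/mol for the cyanomethyl member; with 0.8 kcal/mol between the two, the barriers are too close to call. Between electronic energy and free energy the two barriers move by +12.7 kcal/mol (the 4-bromophenyl member) and +13.9 kcal/mol (the cyanomethyl member): the gap (the cyanomethyl member's barrier less the 4-bromophenyl member's) goes from -2.0 kcal/mol to -0.8 kcal/mol and so moves by 1.2 kcal/mol. Among 99 counted pairs that 121 reactions of the class form, barriers move by 13.4 kcal/mol in the median, gaps by 0.6 kcal/mol, each taken without its sign; in eight of ten pairs the gap moves by 1.1 kcal/mol at most; counted over the 71 pairs whose gap is called in electronic energy: the same order in free energy in 62, the other order in none, too close to call in 9; the count takes in this pair too. With a further pair of the class in view, what the gap is in electronic energy serves as the estimate in free energy, and eight of ten stay within 1.1 kcal/mol of that; a single barrier is another matter: its median move, 13.4 kcal/mol, is at least twice the gap's, 0.6 kcal/mol; these numbers leave aside how near the harmonic treatment comes to the truth. This pair's gap moves by 1.2 kcal/mol, beyond the allowance of 1.1 kcal/mol; the order of the two is called in electronic energy and too close to call in free energy.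

How often such an estimate holds was counted on some computed cases of the class; for further cases it may hold less often.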